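I start with what is drawn. The reactant is `Fc1cccc([C:2]([CH2:6][O:4][CH:5]=[CH2:8])=[CH2:1])c1`. C2 carries the fluorophenyl ring, with the fluorine meta to the point of attachment. C2 is double-bonded to the methylene C1 and single-bonded to the methylene C6. C6 hangs on O4, and O4 carries a vinyl group made of C5 and C8. The chain C1, C2, C6, O4, C5, C8 has six atoms, so its two ends can meet. C8-C1 forms. O4-C6 breaks. C5-O4 rises to a double bond, and so does C6-C2. C8-C5 drops to a single bond, and so does C2-C1. That gives the aldehyde `Fc1cccc([C:2](=[CH2:6])[CH2:1][CH2:8][CH:5]=[O:4])c1`. At the saddle point the reacting atoms form a ring of six atoms, in a boat shape.

What would one expect from the structures alone? The forecaster reasoned that a boat should cost extra over a chair through eclipsing along the changing bonds and flagpole contacts. It reasoned that no substituent on C1, C8, C5 or C6 would tip the balance toward the boat. The forecaster thought the aryl group on C2 might help the transition state mildly, and that the meta fluorine would matter little. For the reaction energy, the forecaster argued that trading an ether bond and an alkene for a carbon-carbon single bond and a carbonyl should release energy. It judged that the conjugation with the ring would be a wash between the two sides.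

Now I need a convention: energies are given in electronic energy at ωB97M-V/def2-TZVP//B3LYP-D3(BJ)/def2-SVP in the gas phase, unless something else is named, and a barrier is counted from the reactant at its lowest located minimum. For this saddle point I get a 34.6 kcal/mol barrier in electronic energy above the reactant at its lowest located minimum at ωB97M-V/def2-TZVP//B3LYP-D3(BJ)/def2-SVP in the gas phase. The blind forecast of 34.0 kcal/mol for the barrier in electronic energy above the reactant at its lowest located minimum at ωB97M-V/def2-TZVP//B3LYP-D3(BJ)/def2-SVP in the gas phase was 0.6 kcal/mol too low, which counts as a hit. On the energy between the two sides, the blind forecast of -18.0 kcal/mol for the reaction energy in electronic energy between the separate, relaxed molecules of the two sides at ωB97M-V/def2-TZVP//B3LYP-D3(BJ)/def2-SVP in the gas phase was 0.7 kcal/mol too high, which counts as a hit.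

I go on through the kinds of energy. Zero-point energy comes next: going from electronic energy to electronic energy with zero-point energy at B3LYP-D3(BJ)/def2-SVP in the gas phase lowers the barrier, counted from the reactant at its lowest located minimum, by 1.5 kcal/mol. Then the thermal terms: going from electronic energy to enthalpy at B3LYP-D3(BJ)/def2-SVP in the gas phase lowers the barrier, counted from the reactant at its lowest located minimum, by 1.8 kcal/mol. The free energy of activation is the free energy of the transition state minus that of the reactant, with the entropy term included at the chosen temperature. I commit to that kind now: going from electronic energy to free energy (harmonic, 1 atm) at B3LYP-D3(BJ)/def2-SVP in the gas phase moves the barrier, counted from the reactant at its lowest located minimum, by 0.4 kcal/mol, which counts as about the same. With the low modes treated after Grimme I find a 33.7 kcal/mol barrier in free energy (low modes after Grimme, 1 atm) above the reactant at its lowest located minimum at ωB97M-V/def2-TZVP//B3LYP-D3(BJ)/def2-SVP in the gas phase. With the standard state changed, the harmonic treatment yields a 34.1 kcal/mol barrier in free energy (harmonic, 1 M) above the reactant at its lowest located minimum at ωB97M-V/def2-TZVP//B3LYP-D3(BJ)/def2-SVP in the gas phase.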